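What can be read off the drawings before any energy is asked for? The diene `[CH2:3]=[CH:9]/[CH:4]=[CH:8]/Cl` carries a chlorine on C8, one end of the chain that runs through C4 and C9 to the methylene end C3. The alkene `[CH2:1]=[C:7](C)C(C)=O` carries a methyl group and an acetyl group on C7, while C1 is a plain methylene. In the product `CC(=O)[C@@:7]1(C)[CH2:1][CH2:3][CH:9]=[CH:4][C@H:8]1Cl` C3-C1 forms and C8-C7 forms, so a ring closes; C9-C4 rises to a double bond, while C3-C9, C4-C8 and C1-C7 drop to single bonds. At the saddle point the reacting atoms make a ring of six atoms; the approach is endo, and the carbonyl of the acetyl group is s-cis to the reacting C1-C7 double bond.

How high should the climb be? The forecaster reasoned that the acetyl group and the lone pairs of chlorine suit the two partners to each other, so that the step should be easier than an unactivated addition. It reasoned that the two groups on C7 beside the chlorine-bearing carbon would add to the barrier. For the reaction energy the forecaster expected a strong gain from trading two pi bonds for two sigma bonds, and it thought that the quaternary carbon and the lost conjugation of the enone would trim that gain.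

A barrier needs its convention stated: energies are given in electronic energy at ωB97M-V/def2-TZVP//B3LYP-D3(BJ)/def2-SVP in the gas phase, unless something else is named, and a barrier is counted from the separated molecules. The saddle point then stands at a barrier in electronic energy above the separated molecules at ωB97M-V/def2-TZVP//B3LYP-D3(BJ)/def2-SVP in the gas phase that comes to 17.5 kcal/mol. The blind forecast of 18.0 kcal/mol for the barrier in electronic energy above the separated molecules at ωB97M-V/def2-TZVP//B3LYP-D3(BJ)/def2-SVP in the gas phase lies 0.5 kcal/mol over the calculated value and counts as a hit. On the energy of the whole step, the blind forecast of -35.0 kcal/mol for the reaction energy in electronic energy between the separate, relaxed molecules of the two sides at ωB97M-V/def2-TZVP//B3LYP-D3(BJ)/def2-SVP in the gas phase lies 9.2 kcal/mol over the calculated value.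

From where else can one count? The two partners form a complex, and from it the calculation finds a barrier in electronic energy above the complex of the two partners at ωB97M-V/def2-TZVP//B3LYP-D3(BJ)/def2-SVP in the gas phase that comes to 19.1 kcal/mol.

What do other levels make of the same geometries? Set side by side, on the geometries optimised at B3LYP-D3(BJ)/def2-SVP, the saddle point's and those of the minima on both sides, the barrier in electronic energy above the separated molecules in the gas phase comes to 8.8 kcal/mol at B3LYP-D3(BJ)/def2-SVP, 14.3 kcal/mol at M06-2X/6-311+G(d,p), 16.7 kcal/mol at M06-2X/def2-TZVP, 13.2 kcal/mol at ωB97X-D/def2-SVP and 17.5 kcal/mol at ωB97M-V/def2-TZVP.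

Does the medium matter to the count? For the polar case, going from the gas phase to the SMD (solvation model based on density) continuum model of acetonitrile at B3LYP-D3(BJ)/def2-SVP, in electronic energy, moves the barrier, counted from the separated molecules, by 0.5 kcal/mol, which counts as about the same. For the other solvent, going from the gas phase to the SMD (solvation model based on density) continuum model of toluene at B3LYP-D3(BJ)/def2-SVP, in electronic energy, moves the barrier, counted from the separated molecules, by 0.7 kcal/mol, which counts as about the same.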